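The case under discussion is drawn as `c1cc(-c2ncco2)cc([C:1]2=[CH:10][C:6](=[O:4])[C:3](=[O:9])[O:7]2)c1>>c1cc(-c2ncco2)cc([C:1]([CH:10]=[C:6]=[O:4])=[O:7])c1.[C-:3]#[O+:9]`. Read from the left, the reactant `[O:4]=[C:6]1[CH:10]=[C:1](c2cccc(-c3ncco3)c2)[O:7][C:3]1=[O:9]` holds a five-membered ring of four carbons and one oxygen. C1 carries the one substituent on that ring: a benzene ring, which bears, meta to C1, an oxazole ring joined through the oxazole carbon that stands between its nitrogen and its oxygen. C1 is also bonded to the ring oxygen O7 and, by a double bond, to C10. C10 bears a single hydrogen and has C6 as its other ring neighbour. C6 is a carbonyl carbon with O4 as its oxygen, and its next neighbour is C3, itself a carbonyl carbon with O9 as its oxygen. C3 closes the ring through O7, so the two carbonyl groups stand on adjacent ring atoms. No atom of the benzene or oxazole ring takes part in the bonds that change. As drawn, from left to right, this step is a loss of carbon monoxide from a furan-2,3-dione to an alpha-oxoketene.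

Two bonds break in this step, O7-C3 and C3-C6, and both belong to the ring, so the ring opens and C3 departs with O9. C3-O9, a double bond in the reactant, is the triple bond of the carbon monoxide `[C-]#[O+]`. No new connection between atoms is drawn; the remaining changes are changes of bond order among atoms already joined. O7-C1 rises to a double bond, and C1 becomes the ketone carbon of `[O:4]=[C:6]=[CH:10][C:1](=[O:7])c1cccc(-c2ncco2)c1`, still bearing the benzene ring. C10-C1 drops to a single bond. C6-C10 rises to a double bond. O4-C6 is drawn double on both sides. The drawing fixes the atoms whose bonds change; how far each change has come at any point between the two ends is something a drawing of those ends cannot give. C10 keeps its hydrogen and stands between the ketone carbon C1 and the ketene carbon C6, and the open chain of the product runs O7, C1, C10, C6, O4.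

At B3LYP-D3(BJ)/def2-SVP in the gas phase: electronic energies, counted from the minimum at the reactant end of the path; a bond's progress is the share made of its change in Wiberg bond order between the path's two ends. 28.1 kcal/mol up to the saddle point, +18.6 kcal/mol from end to end of the path. The saddle point in numbers: O7-C3 2.07 Å (bond order 0.25) and C3-C6 2.07 Å (bond order 0.36). The 158 steps of its class, computed alike, have a median of 69% for how far the two breaking bonds have come at the saddle point, and eight of ten lie between 65% and 74%; here it is 67% on the mean: this step lies inside that span. These steps split at their median reaction energy, +18.8 kcal/mol: the less uphill half has its saddle points at a median of 67%, the other half at 72%: in this class the bonds have come less far at the saddle points of the less uphill steps; this step is of the less uphill half. Three classes, computed alike and ordered by their median reaction energies, each with that median and, behind it, the median of how far the bonds have come at its saddle points: 67 steps of the kind an allylboration of an aldehyde: -36.4 kcal/mol, 38%; 342 steps of the kind a [2+2] cycloaddition of a ketene with a carbonyl compound to a beta-lactone: -30.7 kcal/mol, 34%; this step's own class, 158 steps: +18.8 kcal/mol, 69%. Over the steps of this step's class the bond in O7-C3's place is the further along at the saddle point in 78 of every 100, the one in C3-C6's place in 0; in 22 the two are level or no call can be made; in this step O7-C3 is the further along. Eight of ten or more of the steps of this step's class keep within 5 points of its median; allow for as much on a next step of the class; less far the less uphill that next step is.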